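Which groups sit on or next to the reacting atoms? In `CCC(=O)C[CH2:2][N+:7]#[C-:4]>>CCC(=O)C[CH2:2][C:4]#[N:7]`, the methylene carbon C2 carries N7, and N7 carries the terminal carbon C4 through a triple bond. Besides N7, C2 bears two hydrogens and a second methylene group. That methylene group leads to the ketone carbonyl, whose carbon lies two bonds from C2 and bears an ethyl group on its other side.

The step drawn here, read from left to right, is a rearrangement of an isocyanide to a nitrile.

Which formal charges does the reactant carry? N7 bears a formal plus charge and C4 a formal minus charge, and the molecule as a whole is neutral. N7 has two neighbours, C2 and C4. C4 has N7 as its one neighbour.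

Which bonds change between the labelled atoms? Two bonds change: C2-C4 forms and C2-N7 breaks. Both involve C2, the one atom that exchanges a neighbour. The triple bond between N7 and C4 is drawn on both sides of the arrow. The two hydrogens on C2 stay on that carbon, and the rest of the chain, from the second methylene group through the carbonyl to the ethyl group, is drawn alike on both sides.

What is new in the product? C2 now bears C4, which makes C4 the carbon of a cyano group, bonded to C2 and triply bonded to N7. N7 is now the terminal atom, and neither atom carries a formal charge.

Counted from the reactant at its lowest located minimum: electronic energies, gas phase, geometries from B3LYP-D3(BJ)/def2-SVP throughout.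

This step's barrier reads 43.7 kcal/mol at B3LYP-D3(BJ)/def2-SVP and 37.9 kcal/mol at ωB97M-V/def2-TZVP, a move by -5.8 kcal/mol. The 192 steps of its class computed alike show -5.0 kcal/mol in the median for that change, eight of ten between -5.7 kcal/mol and -4.8 kcal/mol: this step lies under the lower end of that span. The barrier at B3LYP-D3(BJ)/def2-SVP with the class's median added came within 0.7 kcal/mol of the barrier at ωB97M-V/def2-TZVP in eight of ten or more of these steps: allow for as much on a next step of the class. For this step the sum did not come within the allowance: 38.7 kcal/mol, 0.8 kcal/mol from its barrier at ωB97M-V/def2-TZVP.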